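The groups next to the metal set the scene for this step: `[Rh+2:3]<-1<-2<-3<-4(<-[cH-]5[cH]1[cH]4[cH]2[cH]35)(<-[n:6]1c(nnc2CC[C@H](C)c12)-c1[cH:4]cccn1)[O:2]C(=[O:1])C(C)(C)C>>[Rh+2:3]<-1<-2<-3<-4<-5(<-[cH-]6[cH]4[cH]3[cH]2[cH]61)([c:4]1c(-c2nnc3c([n:6]25)[C@H](CC3)C)nccc1)<-[O:2]=C([OH:1])C(C)(C)C`

At the start Rh3 bears cyclopentadienyl and pivalate. Nitrogen N6 of a fused triazine ring sits on Rh3 as well, and a pyridine ring on that triazine carries C4 and H4. The drawing leaves it out, but at the start C4 is in contact with Rh3. A five-membered carbon ring with a methyl group is fused to the triazine beside N6. As drawn, the step is a metalation of an aromatic carbon by rhodium, with the proton passed to a bound carboxylate. As drawn, Rh3-C4 and H4-O1 form, and C4-H4 breaks. The neural network potential OrbMol v2 produced the energies and geometries.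

The forecaster had the structures, the kind of step and a remark on the starting form, and no number. It judged the cationic half-sandwich metal electrophilic and uncrowded, with N6 already holding C4 near Rh3, so that closure to a five-membered metallacycle left little reorganisation to pay for. It took O1 of the pivalate for a good base, free to swing toward H4 through a six-membered arrangement, and it thought the electron-poor pyridine carbon held a fairly acidic hydrogen. It allowed some cost for bringing the two rings into a common plane, yet it still looked for a low barrier. It reasoned that trading a strong metal-carboxylate bond for a strong metal-aryl bond left the step almost thermoneutral, slightly downhill through chelation. At the transition state it pictured the metal-carbon bond almost made and the proton about midway to O1.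

Now for the calculation. OrbMol v2 imitates ωB97M-V/def2-TZVPD; a small network taught at this level on similar steps corrected the electronic energies. The complex holds one positive charge overall, and the counterion was left out. The measure is gas-phase electronic energy, from the first minimum. The step climbs over a 9.8 kcal/mol barrier. The barrier comes from one initial conformer. For the barrier the guess came to 11.0 kcal/mol, 1.2 kcal/mol too high. The barrier counts from the form with a free carboxylate arm, not from the chelate. Zero-point energy is left out of the electronic energies, and a hydrogen moves in this step. The end lies 13.3 kcal/mol below the start. For end minus start the guess was -3.0 kcal/mol, 10.3 kcal/mol too high. This is one step of the cycle, from a complex taken as already formed.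

Next comes the geometry, bond by bond. Rh3-C4 runs from 2.50 Å before the step to 2.22 Å at the saddle and to 2.02 Å after the step. On Rh3-C4 at the saddle point the forecaster offered 2.21 Å, which is 0.01 Å too short. C4-H4 is 1.08 Å before the step and 1.25 Å at the saddle point. The guess for C4-H4 at the saddle, 1.35 Å, was 0.10 Å too long. H4-O1 is 1.44 Å at the transition state and 0.98 Å after the step. At the saddle point the angle C4-H4-O1 comes to 165°. The remaining frame reads as follows. Rh3-O2 comes to 2.06 Å in the transition structure, against 2.03 Å before the step and 2.13 Å after the step. Before the step Rh3-N6 is 2.11 Å, at the saddle point 2.09 Å, after the step 2.10 Å. The angle N6-Rh3-C4 is 79° at the transition state and 79° after the step. At the transition state the angle O2-Rh3-C4 comes to 100°.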